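Bonds to track in `C[c:8]1[c:3](N)[n:2]o[c:7]1N>>C[C:8]1=[C:3](N)[N:2]2O[C:7]21N`: C7-N2 is the one to make, and C7-C8, C3-C8 and C3-N2 are the ring bonds that change order. What changes in this step is this: a carbon-nitrogen bond forms, an aromatic carbon-carbon bond becomes a double bond, an aromatic carbon-carbon bond becomes a single bond, an aromatic carbon-nitrogen bond becomes a single bond, an aromatic carbon-oxygen bond becomes a single bond and an aromatic nitrogen-oxygen bond becomes a single bond; the class of this step holds steps that start from one molecule, taken from two public data sets and computed anew, that share one pattern of such changes with it. The class takes in which changing bonds share an atom and leaves out all else in a structure; in size the members go up to 10 non-hydrogen atoms.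

The reactant is an isoxazole, a five-membered aromatic ring that runs from C8 to C3, on to N2, through the unlabelled ring oxygen to C7 and back to C8. C3 and C7 each carry an amino group, and C8 between them carries a methyl group. N2 carries no substituent. N2 and C7 are both bonded to the ring oxygen, so the new bond links the two neighbours of that oxygen. Reactant and product are isomers. C7-N2 forms across the ring. C7-C8 drops to a single bond, C3-C8 rises to a double bond and C3-N2 drops to a single bond. The product is a fused bicycle: a three-membered ring of N2, the oxygen and C7 shares the new C7-N2 bond with a four-membered ring of N2, C3, C8 and C7. C7 now bears four single bonds, to N2, the oxygen, C8 and its amino group, and N2 bears three, to C3, C7 and the oxygen. C3 and C8 are the two ends of a ring double bond, with the amino group on C3 and the methyl group on C8.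

Both barriers are electronic energies in the gas phase, counted from the minimum at the reactant end of the path, on geometries from B3LYP-D3(BJ)/def2-SVP. At M06-2X/def2-TZVP this step's barrier is 73.3 kcal/mol, at ωB97M-V/def2-TZVP 72.2 kcal/mol: a move by -1.1 kcal/mol. Eight of ten of the 33 steps of its class computed alike show a move between -1.9 kcal/mol and -1.1 kcal/mol, with a median of -1.3 kcal/mol: this step lies at the upper edge of that span. For a next step of this class computed alike, add the class's median to its barrier at M06-2X/def2-TZVP and allow 0.6 kcal/mol either way for the barrier at ωB97M-V/def2-TZVP: in the class itself that held for eight of ten or more of the steps. This step's own barriers, 73.3 kcal/mol at M06-2X/def2-TZVP and 72.2 kcal/mol at ωB97M-V/def2-TZVP, differ by 1.1 kcal/mol; once the median is added the distance is 0.2 kcal/mol (the sum: 72.0 kcal/mol): within the allowance. The 33 steps counted include this step.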